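Start with the groups on the reacting atoms in this reaction: `C=N[CH:6]=[CH2:4].[OH:2][CH2:5][CH3:9]>>[O:2]=[CH2:5].C=N[CH:6]([CH3:4])[CH3:9]`. Steps of two public data sets, computed anew, with the same pattern of forming, breaking and order-changing bonds between the same elements make up its class. What sits on those atoms? On the left you have `[CH2:4]=[CH:6]N=C`, an open chain of two double bonds with a nitrogen atom inside it. Its reacting carbons are the two of the vinyl end. C4 is a terminal methylene with two hydrogens. C6 bears one hydrogen and is bonded to that nitrogen, which carries a methylene of its own through a carbon-nitrogen double bond. Beyond hydrogen and, on C6, the nitrogen, neither carbon bears any group. Beside this chain you have ethanol, `[CH3:9][CH2:5][OH:2]`. Its hydroxyl group consists of O2 and H2. O2 sits on C5, a methylene carbon with two hydrogens, and C5 carries C9, a methyl group.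

Which bonds have to change? Two bonds form, H2-C4 and C9-C6. Two break, O2-H2 and C5-C9. C5-O2 rises to a double bond, and C6-C4 drops to a single bond. How are the reacting atoms arranged at the saddle point? There H2, O2, C5, C9, C6 and C4 form a ring of six atoms. And what is new on the right? One product is formaldehyde, `[CH2:5]=[O:2]`, with its new carbon-oxygen double bond. The other is `C=N[CH:6]([CH3:4])[CH3:9]`, where C6 now bears two methyl groups: C9, and C4 with the former H2 as its new hydrogen. The nitrogen and its methylene stand on both sides as drawn.

Both barriers are electronic energies in the gas phase, counted from the separated molecules, on geometries from B3LYP-D3(BJ)/def2-SVP. -0.7 kcal/mol: by so much this step's barrier moves from M06-2X/def2-TZVP, 86.6 kcal/mol, to ωB97M-V/def2-TZVP, 85.9 kcal/mol. The class's own record, 68 steps computed alike: a median move of -0.3 kcal/mol, eight of ten from -1.1 kcal/mol to +1.4 kcal/mol: this step lies inside that span. Between M06-2X/def2-TZVP and ωB97M-V/def2-TZVP the class's median move is small, -0.3 kcal/mol: on a next step of this class computed alike it is the allowance that counts: 1.7 kcal/mol around the barrier at M06-2X/def2-TZVP with the median added, as in eight of ten or more of these steps. This step's own sum, 86.3 kcal/mol, misses its barrier at ωB97M-V/def2-TZVP by 0.4 kcal/mol: within the allowance; taken as it is, the barrier at M06-2X/def2-TZVP misses that at ωB97M-V/def2-TZVP by 0.7 kcal/mol; this step is itself among the 68 steps counted.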